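Read from the reaction as drawn, `O=[C:5]=[CH:4]F.FC(F)[CH:2]=[O:7]>>O=[C:5]1[C@H:4](F)[C@@H:2](C(F)F)[O:7]1`, the bonds to be made are C4-C2 and C5-O7; C4-C5 drops to a single bond, and C2-O7 drops to a single bond. As drawn, from left to right, this step is a [2+2] cycloaddition of a ketene with a carbonyl compound to a beta-lactone. The ketene is `O=[C:5]=[CH:4]F`. Its C5 is the middle carbon of the two adjacent double bonds: it holds one double bond to an unlabelled oxygen and one double bond to C4, and it carries nothing else. C4 stands at the end of that chain, and it bears one fluorine and one hydrogen. The carbonyl compound is `FC(F)[CH:2]=[O:7]`, an aldehyde. Its C2 bears one hydrogen and a difluoromethyl group, and its double bond runs to O7. The reacting atoms are four, two from each molecule: C4 and C5 from the ketene, C2 and O7 from the aldehyde. The unlabelled oxygen on C5 takes part in neither of the new bonds, and its double bond to C5 stands on both sides of the arrow. The fluorine on C4 and the two fluorines of the difluoromethyl group also stand unchanged on both sides, each on the carbon that held it in the reactants. The product is `O=[C:5]1[C@H:4](F)[C@@H:2](C(F)F)[O:7]1`. New in it is a four-membered ring of C5, C4, C2 and O7, closed by C4-C2 and C5-O7: C4 is now a ring carbon bearing fluorine and hydrogen, C2 a ring carbon bearing the difluoromethyl group and hydrogen, O7 the ring oxygen, and C5 the carbonyl carbon of the ring. The drawing marks C4 and C2 as stereocentres. Counted from the separated molecules; in this class two molecules meet at the saddle point; all at B3LYP-D3(BJ)/def2-SVP in the gas phase, the geometries and harmonic frequencies too. Vibrations keep half a quantum each even at absolute zero: the zero-point energy; its change on the way to the saddle point goes into the barrier. 7.1 kcal/mol in electronic energy, 8.9 kcal/mol with zero-point energy: a correction of +1.8 kcal/mol. 380 reactions of the class are counted: their median correction is +1.6 kcal/mol, and four of five run from +1.2 kcal/mol to +1.9 kcal/mol. What to try on a further reaction of the class: add 1.6 kcal/mol, allow a margin of 0.4 kcal/mol; at least four cases in five stayed inside that. For this reaction the sum is 8.7 kcal/mol, the computed barrier 8.9 kcal/mol: a gap of 0.2 kcal/mol, inside the margin.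

How often such an estimate holds was counted on some computed cases of the class; for further cases it may hold less often.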